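Two bonds change in the drawn reaction, `C[N+:6]([B-:3](F)(F)[CH2:2][C:5](c1cccc(C#N)c1)=[CH2:1])=[CH2:4]>>C[N:6]([B:3](F)F)[CH2:4][CH2:1][C:5](c1cccc(C#N)c1)=[CH2:2]`: C1-C4 forms and C2-B3 breaks. As drawn, from left to right, this step is a transfer of the allyl group from boron to the imine carbon within the adduct of an allylborane with an imine, over a ring of six, giving an aminoborane. Reading along the reactant, C4 is a methylene end doubly bonded to the cationic nitrogen N6, and N6 is joined to the anionic boron B3. B3 carries two fluorines and C2, and C2 is joined to C5, which bears the aryl ring with its cyano group and a double bond to the methylene C1. In the same step, C1-C5 drops to a single bond, C5-C2 rises to a double bond and N6-C4 drops to a single bond. The formal charges on B3 and N6 are gone in the drawn product. At the transition state, C1, C5, C2, B3, N6 and C4 form a ring of six, a boat.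

What, then, is the barrier of this one saddle point? How high does it stand, how far does the figure move when the same structures meet other levels of theory, and what happens when a continuum medium is introduced?

A height needs a convention: here the level is ωB97M-V/def2-TZVP//B3LYP-D3(BJ)/def2-SVP in the gas phase, energies are told in electronic energy and a barrier is measured from the reactant at its lowest located minimum, save where something else is named. The step carries a barrier of 18.0 kcal/mol above the reactant at its lowest located minimum, in electronic energy at ωB97M-V/def2-TZVP//B3LYP-D3(BJ)/def2-SVP in the gas phase.

That is one figure among several for the same saddle point. In the calculation, one set of structures, the saddle point and the minima on both sides as optimised at B3LYP-D3(BJ)/def2-SVP, gives a barrier in electronic energy above the reactant at its lowest located minimum in the gas phase of 13.6 kcal/mol at B3LYP-D3(BJ)/def2-SVP, 12.7 kcal/mol at B3LYP-D3(BJ)/6-31G(d), 12.1 kcal/mol at PBE0-D3(BJ)/def2-SVP, 12.3 kcal/mol at PBE0-D3(BJ)/def2-TZVP and 18.0 kcal/mol at ωB97M-V/def2-TZVP.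

Three of these figures can be set, one at a time, against the figure from the level of the geometries. For the first, going from B3LYP-D3(BJ)/def2-SVP to B3LYP-D3(BJ)/6-31G(d)//B3LYP-D3(BJ)/def2-SVP, in electronic energy in the gas phase, moves the barrier, counted from the reactant at its lowest located minimum, by 0.9 kcal/mol: the two values count as about the same. For the second, going from B3LYP-D3(BJ)/def2-SVP to PBE0-D3(BJ)/def2-SVP//B3LYP-D3(BJ)/def2-SVP, in electronic energy in the gas phase, lowers the barrier, counted from the reactant at its lowest located minimum, by 1.5 kcal/mol. For the third, going from B3LYP-D3(BJ)/def2-SVP to PBE0-D3(BJ)/def2-TZVP//B3LYP-D3(BJ)/def2-SVP, in electronic energy in the gas phase, lowers the barrier, counted from the reactant at its lowest located minimum, by 1.3 kcal/mol.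

The medium is the last thing varied, with two continuum treatments for each of two solvents. Going from the gas phase to a conductor-like polarizable continuum model of acetonitrile at B3LYP-D3(BJ)/def2-SVP, in electronic energy, raises the barrier, counted from the reactant at its lowest located minimum, by 2.2 kcal/mol. With the other treatment of that solvent, going from the gas phase to the SMD (solvation model based on density) continuum model of acetonitrile at B3LYP-D3(BJ)/def2-SVP, in electronic energy, raises the barrier, counted from the reactant at its lowest located minimum, by 2.1 kcal/mol. In the second solvent, going from the gas phase to a conductor-like polarizable continuum model of toluene at B3LYP-D3(BJ)/def2-SVP, in electronic energy, raises the barrier, counted from the reactant at its lowest located minimum, by 1.3 kcal/mol. With its other treatment, going from the gas phase to the SMD (solvation model based on density) continuum model of toluene at B3LYP-D3(BJ)/def2-SVP, in electronic energy, moves the barrier, counted from the reactant at its lowest located minimum, by 0.9 kcal/mol: the two values count as about the same.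

The path shows a reaction energy of -25.6 kcal/mol between the minima at the two ends of the path, in electronic energy at B3LYP-D3(BJ)/def2-SVP in the gas phase. The step has a reaction energy of -25.5 kcal/mol between the minima at the two ends of the path, in electronic energy at ωB97M-V/def2-TZVP//B3LYP-D3(BJ)/def2-SVP in the gas phase.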